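Start with the reaction as drawn: `CC(=O)[C:6]([C:4](C)=[O:1])=[C:9]=[O:5].CO[C:7]#[CH:8]>>CO[c:7]1[o:1][c:4](C)[c:6](C(C)=O)[c:9](=[O:5])[cH:8]1`. C6 carries two acetyl groups, one of them made up of C4, O1 and a methyl group, and it is double-bonded to C9, the ketene carbon that bears O5. In the other molecule, C7 bears the methoxy group and C8 its single hydrogen. The new bonds are O1-C7 and C9-C8.

As drawn, from left to right, this step is a [4+2] cycloaddition of an alpha-oxoketene with an alkyne to a 4H-pyran-4-one.

What has to be known before anyone quotes a barrier for this step? Which kind of energy is meant, and counted from which state? How far does the number move when either choice changes?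

What follows is electronic energy at ωB97M-V/def2-TZVP on geometries from B3LYP-D3(BJ)/def2-SVP in the gas phase wherever nothing else is named, with each barrier counted from the separated molecules. For the saddle point of this step, the calculation gives a barrier in electronic energy above the separated molecules at ωB97M-V/def2-TZVP//B3LYP-D3(BJ)/def2-SVP in the gas phase that comes to 9.8 kcal/mol. What becomes of that figure once the vibrations enter? The zero-point term brings a barrier in electronic energy with zero-point energy above the separated molecules at ωB97M-V/def2-TZVP//B3LYP-D3(BJ)/def2-SVP in the gas phase that comes to 10.9 kcal/mol. Next in line stands a barrier in enthalpy above the separated molecules at ωB97M-V/def2-TZVP//B3LYP-D3(BJ)/def2-SVP in the gas phase that comes to 10.3 kcal/mol.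

The height that enters the rate constant of a step is the gap between the saddle point and the starting state at a given temperature and pressure. But which free energy? The first candidate is a barrier in free energy (harmonic, 1 atm) above the separated molecules at ωB97M-V/def2-TZVP//B3LYP-D3(BJ)/def2-SVP in the gas phase that comes to 23.5 kcal/mol. A different vibrational treatment brings a barrier in free energy (low modes after Grimme, 1 atm) above the separated molecules at ωB97M-V/def2-TZVP//B3LYP-D3(BJ)/def2-SVP in the gas phase that comes to 24.1 kcal/mol. Does the standard state count as well? Changing it leads to a barrier in free energy (harmonic, 1 M) above the separated molecules at ωB97M-V/def2-TZVP//B3LYP-D3(BJ)/def2-SVP in the gas phase that comes to 21.6 kcal/mol. With both changes in place, the calculation arrives at a barrier in free energy (low modes after Grimme, 1 M) above the separated molecules at ωB97M-V/def2-TZVP//B3LYP-D3(BJ)/def2-SVP in the gas phase that comes to 22.2 kcal/mol.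

Now the zero of the count. Is the separated pair the right reference, when the two molecules can also form a complex? Here the calculation offers a barrier in electronic energy above the complex of the two partners at ωB97M-V/def2-TZVP//B3LYP-D3(BJ)/def2-SVP in the gas phase that comes to 16.7 kcal/mol. Beside it stands a barrier in free energy (harmonic, 1 M) above the complex of the two partners at ωB97M-V/def2-TZVP//B3LYP-D3(BJ)/def2-SVP in the gas phase that comes to 19.9 kcal/mol. And how far apart do the two zeros lie? Counted from the complex of the two partners the barrier in electronic energy at B3LYP-D3(BJ)/def2-SVP in the gas phase is 9.1 kcal/mol higher than counted from the separated molecules. Keep basis-set superposition in mind: with a double-zeta basis, partners that sit close use each other's basis functions, so the complex and the saddle point both come out a few kcal/mol too low relative to the separated molecules.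

Where does the step lead? The path has a reaction energy in electronic energy between the minima at the two ends of the path at B3LYP-D3(BJ)/def2-SVP in the gas phase that comes to -63.7 kcal/mol. The step has a reaction energy in electronic energy between the minima at the two ends of the path at ωB97M-V/def2-TZVP//B3LYP-D3(BJ)/def2-SVP in the gas phase that comes to -59.7 kcal/mol.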